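`[H]/N=C(\N)[N:2](N)[O:6][CH3:9]`

The bond C9-N2 forms and the bond C9-O6 breaks in the reaction `[H]/N=C(\N)[N:2](N)[O:6][CH3:9]>>[H]/N=C(\N)[N+:2](N)([O-:6])[CH3:9]`. Sorted by what happens to the bonds, this step stands with steps that start from one molecule, from two public data sets, recomputed at one level, in which likewise a carbon-nitrogen bond forms and a carbon-oxygen bond breaks. Membership goes by the changing bonds and by which of them share an atom, not by what else the molecule bears; the largest member has 10 non-hydrogen atoms. The reactant is a neutral molecule of seven non-hydrogen atoms. At its centre stands an unlabelled carbon that bears three nitrogen atoms: an imine nitrogen, joined by the double bond and carrying one hydrogen; an amino nitrogen; and N2. N2 has three single bonds, to that central carbon, to a further amino nitrogen and to O6. O6 has two single bonds, to N2 and to C9. C9 is a methyl carbon, with three hydrogens and O6 as its one non-hydrogen neighbour. C9 and N2, the two atoms of the new bond, are therefore joined in the reactant through O6. Both changing bonds share C9: in this step C9-O6 breaks and C9-N2 forms, and the methyl group passes from oxygen to nitrogen. In the product, N2 bears the methyl group as its fourth substituent and carries a formal positive charge, while O6, now bonded to N2 alone, carries a formal negative charge. B3LYP-D3(BJ)/def2-SVP, gas phase, for energies, geometries and harmonic frequencies alike; in this class one molecule passes through the saddle point, and both barriers count from the minimum at the reactant end of the path. To the electronic barrier is added the change in zero-point energy, the energy that a molecule's vibrations keep even at absolute zero. In electronic energy the barrier is 73.0 kcal/mol, with zero-point energy 70.9 kcal/mol: this step's correction comes to -2.1 kcal/mol. -1.9 kcal/mol is the median correction over 111 of the class's steps, and -2.2 kcal/mol to -1.4 kcal/mol holds four in five of them; the step told here lies inside that range. On a further step of the class take 1.9 kcal/mol off the electronic barrier and keep a margin of 0.5 kcal/mol: that held in at least four of five counted steps. Here: 71.1 kcal/mol with the median correction, 70.9 kcal/mol by the calculation: 0.2 kcal/mol apart, inside the margin.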